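What does this step do to its atoms, and how far is its barrier corrected?

Begin with the groups as drawn in `CC(C)[S@:2](=[O:7])[S:6][CH2:8]Cc1ccccc1>>CC(C)[S:2][OH:7].c1ccc(C[CH:8]=[S:6])cc1`. S2 is a stereocentre that carries an isopropyl group, a double bond to O7 and a single bond to S6. S6 links S2 to C8, a carbon that carries H8, a second hydrogen and a benzyl group.

As drawn, from left to right, this step is a syn elimination of a thiosulfinate over five centres, giving a thiocarbonyl compound and a sulfenic acid.

The reactant is one molecule in which two sulfur atoms stand side by side, with O7 on S2 and C8 on S6. Two bonds break: S6-S2, which joins the two sulfur atoms, and H8-C8. One bond forms, H8-O7, so H8 ends on oxygen. C8-S6 rises to a double bond, and S2-O7 drops to a single bond. At the saddle point, S2, O7, H8, C8 and S6 form a ring of five atoms. The products are `CC(C)[S:2][OH:7]`, in which S2 now bears a hydroxyl group, and `[S:6]=[CH:8]Cc1ccccc1`, in which C8 now bears a single hydrogen.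

Both barriers start from the reactant at its lowest located minimum; B3LYP-D3(BJ)/def2-SVP, gas phase, is the level of geometries, harmonic frequencies and energies alike; in this class one molecule passes through the saddle point. A barrier with zero-point energy is the electronic barrier plus the change in the energy that vibrations retain at absolute zero. A barrier of 16.4 kcal/mol with zero-point energy stands beside this step's electronic barrier of 20.3 kcal/mol: the correction is -3.9 kcal/mol. Four in five of 96 counted steps of the class show a correction from -3.9 kcal/mol to -3.3 kcal/mol, median -3.5 kcal/mol; this step's correction lies at the lower end of that range. Once 3.5 kcal/mol was taken off, the electronic barrier came within the margin, 0.4 kcal/mol, of the barrier with zero-point energy in at least four of five counted steps; estimate a further step likewise. The rule's answer for this step is 16.8 kcal/mol, the calculated barrier 16.4 kcal/mol; they part by 0.4 kcal/mol: inside the margin. A basis as small as def2-SVP describes oxidised sulfur poorly. With the geometries unchanged, a better level, ωB97M-V/def2-TZVP, gives this step an electronic barrier of 30.7 kcal/mol.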